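As drawn, the diene `CS(=O)(=O)[C:4]([CH:2]=[CH2:6])=[CH2:7]` carries a methylsulfonyl group on its internal carbon C4, and the alkene partner `O=C[CH:8]=[CH2:1]` carries an aldehyde group on C8. C6-C1 forms and C7-C8 forms, so a six-membered carbocycle closes, `CS(=O)(=O)[C:4]1=[CH:2][CH2:6][CH2:1][C@@H:8](C=O)[CH2:7]1`, in which the sulfonyl-bearing C4 is an alkene carbon and C8 is a saturated carbon. C2-C4 rises to a double bond, while C2-C6, C4-C7 and C1-C8 drop to single bonds.

The forecaster reasoned that the sulfonyl group draws electrons out of the diene. It reasoned that the aldehyde-bearing alkene is itself short of electrons, so that the pairing which usually eases such additions would be weakened. The barrier was therefore expected to lie above that of the unsubstituted diene with the same partner. The exo arrangement and the s-cis orientation of the aldehyde group relative to the C1-C8 double bond were each expected to add a further small amount. For the reaction energy, the forecaster argued that two pi bonds would be traded for two sigma bonds in an unstressed ring, and that the two substituents should change this release hardly at all.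

A convention comes ahead of any energy: unless something else is named, an energy here is an electronic energy at ωB97M-V/def2-TZVP on geometries from B3LYP-D3(BJ)/def2-SVP in the gas phase, and a barrier is counted from the separated molecules. For the saddle point with its ring of six reacting atoms the calculation gives a barrier of 14.3 kcal/mol in electronic energy above the separated molecules at ωB97M-V/def2-TZVP//B3LYP-D3(BJ)/def2-SVP in the gas phase. The blind forecast of 21.0 kcal/mol for the barrier in electronic energy above the separated molecules at ωB97M-V/def2-TZVP//B3LYP-D3(BJ)/def2-SVP in the gas phase lies 6.7 kcal/mol over the calculated value. The two sides of the equation are linked by a -50.5 kcal/mol reaction energy in electronic energy between the separate, relaxed molecules of the two sides at ωB97M-V/def2-TZVP//B3LYP-D3(BJ)/def2-SVP in the gas phase. On this second quantity, the blind forecast of -39.0 kcal/mol for the reaction energy in electronic energy between the separate, relaxed molecules of the two sides at ωB97M-V/def2-TZVP//B3LYP-D3(BJ)/def2-SVP in the gas phase lies 11.5 kcal/mol over the calculated value.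

The same saddle point can be quoted in other kinds of energy. With zero-point energy included, the result is a barrier of 16.2 kcal/mol in electronic energy with zero-point energy above the separated molecules at ωB97M-V/def2-TZVP//B3LYP-D3(BJ)/def2-SVP in the gas phase, and the thermal terms lead to a barrier of 15.4 kcal/mol in enthalpy above the separated molecules at ωB97M-V/def2-TZVP//B3LYP-D3(BJ)/def2-SVP in the gas phase. The harmonic free energy yields a barrier of 28.5 kcal/mol in free energy (harmonic, 1 atm) above the separated molecules at ωB97M-V/def2-TZVP//B3LYP-D3(BJ)/def2-SVP in the gas phase. The standard state of a free energy for dissolved species is a fixed reference concentration of each species, taking the place of the fixed reference pressure used for a gas. With the low modes treated after Grimme and this concentration adopted, one obtains a barrier of 27.5 kcal/mol in free energy (low modes after Grimme, 1 M) above the separated molecules at ωB97M-V/def2-TZVP//B3LYP-D3(BJ)/def2-SVP in the gas phase.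

There remains the starting point of the count. From the complex, the calculation finds a barrier of 17.5 kcal/mol in electronic energy above the complex of the two partners at ωB97M-V/def2-TZVP//B3LYP-D3(BJ)/def2-SVP in the gas phase.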